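`CC(C)/[CH:6]=[S+:3]/[O-:4].CC/[CH:9]=[CH:1]/C>>CC[C@@H:9]1[C@@H:6](C(C)C)[S:3][O:4][C@H:1]1C`

`CC(C)/[CH:6]=[S+:3]/[O-:4].C/[CH:1]=[CH:9]/c1ccco1>>CC(C)[C@@H:6]1[S:3][O:4][C@H:1](C)[C@H:9]1c1ccco1`

The two reactions drawn here belong to one class: read from left to right, each is a 1,3-dipolar cycloaddition of a sulfine (a thiocarbonyl oxide) to an alkene.

Common to the ethyl member and the 2-furyl member is the sulfine: C6 carries an isopropyl group and one hydrogen and is double-bonded to S3, which bears a formal positive charge and is bonded to O4, which bears a formal negative charge. Common to both as well is the methyl group on C1, one end of the alkene double bond C1-C9. In each reaction two bonds form, C6-C9 and O4-C1, and the sulfine atoms C6, S3 and O4 thereby span the two alkene carbons. C6-S3 drops to a single bond, and C9-C1 drops to a single bond. The one group that is changed sits on C9, the other end of the alkene: an ethyl group in the ethyl member, and in the 2-furyl member a furan ring attached through the ring carbon next to its oxygen. C9 gains a bond in the reaction, so the changed group stands directly on a reacting atom. Each product is a saturated ring of five atoms, running C6, S3, O4, C1, C9, with neutral sulfur and oxygen; it keeps the isopropyl group on C6, the methyl group on C1 and the member's own group on C9.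

Gaps of 1.0 kcal/mol or less are left uncalled; the numbers compared are electronic energies at B3LYP-D3(BJ)/def2-SVP; both members' barriers are counted from the separated molecules; both media use one set of geometries, optimised in the gas phase. The members are compared by their endo transition states, and the exo ones are left out. Endo and exo go by the alkene's methyl group here, and not by the group that is varied. In the gas phase the calculation gives 8.1 kcal/mol for the ethyl member and 7.8 kcal/mol for the 2-furyl member: 0.3 kcal/mol apart, and so too close to call. In a conductor-like polarizable continuum model of acetonitrile, the ethyl member has a barrier of 9.5 kcal/mol and the 2-furyl member one of 10.7 kcal/mol: the ethyl member has the lower barrier, by 1.2 kcal/mol. With the change of medium the ethyl member's barrier moves by +1.4 kcal/mol and the 2-furyl member's by +2.9 kcal/mol; with its sign, as the 2-furyl member's barrier less the ethyl member's, the gap reads -0.3 kcal/mol and then +1.2 kcal/mol: a move of 1.5 kcal/mol. Taking the counted pairs of the class together, 436 pairs of 356 reactions, a single barrier moves by a median of 2.2 kcal/mol, the gap of a pair by a median of 0.7 kcal/mol, signs left aside; eight of ten gaps stay within 1.1 kcal/mol; the order that is called in the gas phase, in 297 pairs, stands in the conductor-like model of acetonitrile in 252, is turned round in none and is too close to call in 45; this pair is one of those counted. Should a further pair of this class come up, the estimate of the gap in the conductor-like model of acetonitrile is the gap in the gas phase, to within 1.1 kcal/mol in eight cases of ten; a barrier by itself moves by 2.2 kcal/mol in the median, at least twice as far as a gap (0.7 kcal/mol); these numbers are on the change of medium alone, not on how true the continuum model is. Here the gap moves by 1.5 kcal/mol, which is beyond the allowance of 1.1 kcal/mol; in the gas phase the two are too close to call; in the conductor-like model of acetonitrile the ethyl member has the lower barrier.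

How often such an estimate holds was counted on some computed cases of the class; for further cases it may hold less often.

Oxidised sulfur needs a larger basis than def2-SVP. With the geometries unchanged, a better level, ωB97M-V/def2-TZVP, gives gas-phase barriers of 18.7 kcal/mol for the ethyl member and 18.8 kcal/mol for the 2-furyl member.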